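`COc1ccc([CH:6]=[N+:1]=[N-:3])cc1.c1cc([C:4]#[CH:2])co1`

When the 3-furyl group on C4 is exchanged for a cyanomethyl group, what happens to the barrier of this cycloaddition?

Start with the drawing: `COc1ccc([CH:6]=[N+:1]=[N-:3])cc1.c1cc([C:4]#[CH:2])co1>>COc1ccc([C@H:6]2[N:1]=[N:3][CH:2]=[C:4]2c2ccoc2)cc1`. The diazo compound `COc1ccc([CH:6]=[N+:1]=[N-:3])cc1` carries the methoxyphenyl group on C6, and the alkyne `[CH:2]#[C:4]c1ccoc1` carries the 3-furyl group on C4, while C2 bears only hydrogen. The other alkyne, `[CH:2]#[C:4]CC#N`, has a cyanomethyl group on C4. Two bonds form, C6-C4 and N3-C2, and a five-membered ring closes. The one change sits directly on an atom that gains a bond: a ring carbon of the furan is joined to C4 in one member, and a methylene carbon bearing the cyano group in the other.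

The forecaster reasoned that the furyl ring would conjugate directly with the triple bond and would spread the charge building along the alkyne carbons. It reasoned that the cyano group would pull only weakly through the saturated methylene link. The forecaster thought that the electron richness of the furan would partly offset the benefit of conjugation. The forecaster expected the 3-furyl member to have the lower barrier, and it guessed a definite size for the gap.

Here the level is ωB97M-V/def2-TZVP//B3LYP-D3(BJ)/def2-SVP in the gas phase, energies are told in electronic energy and a barrier is measured from the separated molecules, save where something else is named. The blind forecast that the 3-furyl member would have the lower barrier does not hold: the barrier in electronic energy above the separated molecules at ωB97M-V/def2-TZVP//B3LYP-D3(BJ)/def2-SVP in the gas phase for the 3-furyl member, 15.2 kcal/mol, is higher than that for the cyanomethyl member, 11.6 kcal/mol. As for the size of the gap, the blind forecast of 1.5 kcal/mol for the gap by which the 3-furyl member would lie below the other, both barriers taken in electronic energy above the separated molecules at ωB97M-V/def2-TZVP//B3LYP-D3(BJ)/def2-SVP in the gas phase, came out 5.1 kcal/mol too large. Member against member, the barrier in electronic energy above the separated molecules at ωB97M-V/def2-TZVP//B3LYP-D3(BJ)/def2-SVP in the gas phase of the 3-furyl member lies 3.6 kcal/mol above that of the cyanomethyl member.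

Now look at each transition state, where the reacting atoms C6, N1, N3, C2 and C4 form a ring of five. The group stands on C4. The bond to ask about next is C6-C4, and then its partner N3-C2. The bond orders are of Wiberg's kind, in the IAO basis and the charges are IAO charges, at B3LYP-D3(BJ)/def2-SVP. For these two new bonds, N3-C2 and C6-C4 are about equally far along at the transition state of the 3-furyl member. Put the two members next to each other and the two members are about the same in the mean share of their change in bond order that the two forming bonds have made, the charge on C6, the charge on N3, the charge on C4, the charge on C2 and the synchronicity, all at the transition state. On the place of the saddle point along the path, the transition state is early in both members.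

Past the saddle point the step ends in the products `COc1ccc([C@H]2N=NC=C2c2ccoc2)cc1` and `COc1ccc([C@@H]2N=NC=C2CC#N)cc1`, and the reaction energy in electronic energy between the separate, relaxed molecules of the two sides at ωB97M-V/def2-TZVP//B3LYP-D3(BJ)/def2-SVP in the gas phase for the cyanomethyl member, -56.7 kcal/mol, is lower than that for the 3-furyl member, -55.6 kcal/mol. One more pair of barriers closes the comparison: the barrier in electronic energy above the separated molecules at B3LYP-D3(BJ)/def2-SVP in the gas phase for the 3-furyl member, 11.7 kcal/mol, is higher than that for the cyanomethyl member, 8.1 kcal/mol.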